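`COC[N:7]=[N+:2]=[N-:6].COB(OC)/[CH:5]=[CH:4]/C`

Ring to keep in view: the reacting atoms N7, N2, N6, C5 and C4, five of them, in `COC[N:7]=[N+:2]=[N-:6].COB(OC)/[CH:5]=[CH:4]/C>>COC[N:7]1[N:2]=[N:6][C@@H:5](B(OC)OC)[C@@H:4]1C`. As drawn, from left to right, this step is a 1,3-dipolar cycloaddition of an azide to an alkene. Partner A is `COC[N:7]=[N+:2]=[N-:6]`, which bears N2, N6 and N7, and partner B is `C/[CH:4]=[CH:5]/B(OC)OC`, which bears C4 and C5.

Reading the drawing: N7 carries the methoxymethyl group, C4 a methyl group, and C5 the boron with its two methoxy groups. Two bonds form, N7-C4 and N6-C5. N7-N2 drops to a single bond, and C4-C5 drops to a single bond. N2-N6 is drawn double on both sides. Open points for me: how long are the new bonds at the transition state, which partner gives electrons, what does bending each partner cost, how high is the barrier?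

Lengths come straight from the optimised structure, which has N7-C4 at 2.09 Å and N6-C5 at 2.23 Å at the transition state. The finished ring has an N7-C4 distance of 1.47 Å at the product end of the path and an N6-C5 distance of 1.50 Å.

Now the bonding picture, where the bond orders are of Wiberg's kind, in the IAO basis and the charges are IAO charges, at B3LYP-D3(BJ)/def2-SVP. The new bonds carry a bond order of 0.35 for N7-C4 at the transition state and a bond order of 0.32 for N6-C5. The other bonds in the ring stand at a bond order of 1.41 for N7-N2, a bond order of 1.48 for C4-C5 and a bond order of 2.10 for N2-N6. How far has each new bond come? N7-C4 has covered 37% of the way to its product bond order, and N6-C5 has covered 33% of the way to its product bond order. At the transition state, N7-C4 and N6-C5 are about equally far along. The transition state is early, and the path runs in one stage.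

Which partner gives electrons? Partner B has given up 0.03 e of charge at the transition state, and partner A has taken up 0.03 e of charge at the transition state.

Energies next. The level is ωB97M-V/def2-TZVP//B3LYP-D3(BJ)/def2-SVP in the gas phase, the energies are given in electronic energy and a barrier is counted from the separated molecules, unless something else is named. How high is the climb? The calculation gives a 14.9 kcal/mol barrier above the separated molecules, in electronic energy at ωB97M-V/def2-TZVP//B3LYP-D3(BJ)/def2-SVP in the gas phase.

What does bending each partner cost? The electronic distortion energy of partner B at B3LYP-D3(BJ)/def2-SVP in the gas phase, 6.6 kcal/mol, is smaller than that of partner A, 21.0 kcal/mol. The 21.0 kcal/mol of electronic energy to distort partner A, the 6.6 kcal/mol of electronic energy to distort partner B and the electronic interaction energy of -19.7 kcal/mol between them add up to the barrier of 7.9 kcal/mol in electronic energy above the separated molecules at B3LYP-D3(BJ)/def2-SVP in the gas phase.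

Where does the step end? It closes with a -31.2 kcal/mol reaction energy between the separate, relaxed molecules of the two sides, in electronic energy at ωB97M-V/def2-TZVP//B3LYP-D3(BJ)/def2-SVP in the gas phase.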